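Notes on this step, for later. Start with what the forecaster could see: the drawn structures and the bonds that change. What it could not see was any number from the calculation. The step as drawn is `C/[C:4](c1cccc([N+](=O)[O-])c1)=[S+:5]\[O-:6].FC(F)(F)[C:2]#[C:1]C(F)(F)F>>C[C@@:4]1(c2cccc([N+](=O)[O-])c2)[S:5][O:6][C:1](C(F)(F)F)=[C:2]1C(F)(F)F`. As drawn, from left to right, this step is a 1,3-dipolar cycloaddition of a sulfine (a thiocarbonyl oxide) to an alkyne. Partner A is `C/[C:4](=[S+:5]\[O-:6])c1cccc([N+](=O)[O-])c1`, which bears C4, S5 and O6, and partner B is `FC(F)(F)[C:2]#[C:1]C(F)(F)F`, which bears C1 and C2.

Reading the drawing: C4 carries a methyl group and an aryl ring with a nitro group in the meta position, and each alkyne carbon carries a trifluoromethyl group. Two bonds form, C4-C2 and O6-C1. C4-S5 drops to a single bond, and C2-C1 goes from the triple bond of partner B to a double bond in the product. The product ring has five atoms: C4, S5, O6, C1 and C2. In that ring C4 carries its methyl group, the aryl ring, S5 and C2.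

The forecaster reasoned that the two trifluoromethyl groups would pull down the frontier orbitals of the alkyne, and that the sulfine would donate into it. It expected the aryl ring to spread out the dipole and the nitro group to withdraw electron density, and that both would damp the sulfine slightly. The forecaster judged that the activated alkyne should offset this damping. The forecaster concluded with one figure for the barrier in electronic energy above the separated molecules.

For the geometry, the forecaster thought the sulfine carbon the softer and, probably mistakenly, the more nucleophilic end (in a sulfine that is usually the oxygen), and it expected the carbon end to pair with a strongly electrophilic alkyne carbon. The forecaster expected the carbon-carbon bond to be the shorter of the two at the saddle point, and it guessed a length for each. The forecaster reasoned that the damping of the sulfine would keep the structure from being very early or late. It expected a central transition state.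

Now the calculation. Along the path the bonds change in one stage. The saddle point has a single imaginary frequency of 335i cm-1. Unless something else is named, an energy here is an electronic energy at ωB97M-V/def2-TZVP on geometries from B3LYP-D3(BJ)/def2-SVP in the gas phase, and a barrier is counted from the separated molecules. How high is the climb? A first figure is a barrier in electronic energy above the separated molecules at B3LYP-D3(BJ)/def2-SVP in the gas phase that comes to 4.3 kcal/mol. The second figure is a barrier in electronic energy above the separated molecules at ωB97M-V/def2-TZVP//B3LYP-D3(BJ)/def2-SVP in the gas phase that comes to 14.2 kcal/mol. The blind forecast of 18.0 kcal/mol for the barrier in electronic energy above the separated molecules at ωB97M-V/def2-TZVP//B3LYP-D3(BJ)/def2-SVP in the gas phase was 3.8 kcal/mol too high. The step as a whole comes to a reaction energy of -54.5 kcal/mol in electronic energy between the separate, relaxed molecules of the two sides at ωB97M-V/def2-TZVP//B3LYP-D3(BJ)/def2-SVP in the gas phase.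

Where does the climb go? Reshaping the dipole partner takes 11.3 kcal/mol of electronic energy to distort partner A into its transition-state shape at B3LYP-D3(BJ)/def2-SVP in the gas phase. The alkyne partner needs 13.2 kcal/mol of electronic energy to distort partner B into its transition-state shape at B3LYP-D3(BJ)/def2-SVP in the gas phase. Against those two costs stands an electronic interaction energy of -20.3 kcal/mol between the two distorted partners at the transition state at B3LYP-D3(BJ)/def2-SVP in the gas phase. Frontier orbitals next: the gap from the HOMO of partner A to the LUMO of partner B at B3LYP-D3(BJ)/def2-SVP, 5.3 eV, is smaller than the gap from the HOMO of partner B to the LUMO of partner A at B3LYP-D3(BJ)/def2-SVP, 6.6 eV.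

Then the saddle-point geometry, one forming bond at a time. The calculation places a C4-C2 distance of 2.42 Å at the transition state. The forecast of 2.20 Å for C4-C2 was 0.22 Å too short. The other forming bond has an O6-C1 distance of 1.98 Å. The forecast of 2.35 Å for O6-C1 was 0.37 Å too long. The finished ring has a C4-C2 distance of 1.53 Å at the product end of the path and an O6-C1 distance of 1.34 Å.

For the electrons, a note on terms: the charges are IAO charges and the bond orders are of Wiberg's kind, in the IAO basis, at B3LYP-D3(BJ)/def2-SVP. Partner A has given up 0.13 e of charge at the transition state, and partner B has taken up 0.13 e of charge at the transition state. How far have the forming bonds come? The optimised saddle point has a bond order of 0.23 for C4-C2 at the transition state and a bond order of 0.36 for O6-C1. Among the bonds already present in the reactants, it has a bond order of 1.31 for C4-S5, a bond order of 2.41 for C2-C1 and a bond order of 1.12 for S5-O6. C4-C2 has covered 24% of the way to its product bond order, and O6-C1 has covered 31% of the way to its product bond order. On average the two forming bonds stand at 28% of their change in bond order, with a synchronicity of 0.86 at the transition state. The blind forecast that the transition state would be central does not hold: the transition state is early.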